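In `C[CH:5]=[N+:2]=[N-:7].CS(=O)(=O)[C:9](C)=[CH2:6]>>CS(=O)(=O)[C@:9]1(C)[N:7]=[N:2][C@@H:5](C)[CH2:6]1`, C5 carries a methyl group and one hydrogen and is bonded to N2, which is bonded in turn to the terminal N7. On the alkene, C9 bears a methyl group and a sulfone group, while C6 is a bare methylene end. As drawn, from left to right, this step is a 1,3-dipolar cycloaddition of a diazo compound to an alkene. The new bonds are C5-C6 and N7-C9. C6-C9 drops to a single bond, and C5-N2 drops to a single bond as well. The product is a ring of five atoms, with a nitrogen-nitrogen double bond between N7 and N2.

The forecaster reasoned that the methyl group on C5 should make the carbon end of the dipole more nucleophilic. It reasoned that the sulfone on C9 should pull electron density out of the double bond. The forecaster judged that in the barrier these effects would outweigh the methyl group on C9 and the bending of the diazo unit. The forecaster argued that two pi bonds would become two sigma bonds and that the dipolar character would be lost. The forecaster thought that the new ring and some lost conjugation with the sulfone would offset this only slightly. It concluded that the step should be strongly downhill.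

How high is the climb? Unless something else is named, barriers are counted from the separated molecules and given in electronic energy, in the gas phase, at ωB97M-V/def2-TZVP//B3LYP-D3(BJ)/def2-SVP. The calculation arrives at a 9.1 kcal/mol barrier above the separated molecules, in electronic energy at ωB97M-V/def2-TZVP//B3LYP-D3(BJ)/def2-SVP in the gas phase. The blind forecast of 13.0 kcal/mol for the barrier in electronic energy above the separated molecules at ωB97M-V/def2-TZVP//B3LYP-D3(BJ)/def2-SVP in the gas phase came out 3.9 kcal/mol too high.

What happens when the method is exchanged? Keeping the structures of the saddle point and of the minima on both sides as B3LYP-D3(BJ)/def2-SVP gave them, the barrier in electronic energy above the separated molecules in the gas phase is 5.0 kcal/mol at B3LYP-D3(BJ)/def2-SVP, 4.2 kcal/mol at B3LYP-D3(BJ)/6-31G(d), 6.8 kcal/mol at PBE0-D3(BJ)/def2-TZVP and 9.1 kcal/mol at ωB97M-V/def2-TZVP. Each of the other values can be set against the level that supplied the geometry. For the first comparison, from B3LYP-D3(BJ)/def2-SVP to B3LYP-D3(BJ)/6-31G(d)//B3LYP-D3(BJ)/def2-SVP the barrier, counted from the separated molecules, moves by 0.8 kcal/mol: the two values count as about the same; both barriers are in electronic energy in the gas phase. Next, from B3LYP-D3(BJ)/def2-SVP to PBE0-D3(BJ)/def2-TZVP//B3LYP-D3(BJ)/def2-SVP the barrier, counted from the separated molecules, rises by 1.8 kcal/mol; both barriers are in electronic energy in the gas phase.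

The last thing varied is the surrounding medium, with two continuum models for each of two solvents. Starting with the first solvent, at B3LYP-D3(BJ)/def2-SVP, in electronic energy, a conductor-like polarizable continuum model of acetonitrile in place of the gas phase moves the barrier, counted from the separated molecules, by 0.6 kcal/mol: the two values count as about the same. Alongside it, at B3LYP-D3(BJ)/def2-SVP, in electronic energy, the SMD (solvation model based on density) continuum model of acetonitrile in place of the gas phase moves the barrier, counted from the separated molecules, by 0.2 kcal/mol: the two values count as about the same. Turning to the other solvent, at B3LYP-D3(BJ)/def2-SVP, in electronic energy, a conductor-like polarizable continuum model of toluene in place of the gas phase moves the barrier, counted from the separated molecules, by 0.3 kcal/mol: the two values count as about the same. Its companion model completes the set: at B3LYP-D3(BJ)/def2-SVP, in electronic energy, the SMD (solvation model based on density) continuum model of toluene in place of the gas phase moves the barrier, counted from the separated molecules, by 0.4 kcal/mol: the two values count as about the same.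

Where does the step lead? The step has a -39.4 kcal/mol reaction energy between the minima at the two ends of the path, in electronic energy at ωB97M-V/def2-TZVP//B3LYP-D3(BJ)/def2-SVP in the gas phase. Its counterpart is a -32.9 kcal/mol reaction energy between the minima at the two ends of the path, in electronic energy at B3LYP-D3(BJ)/def2-SVP in the gas phase. The third figure is a -44.7 kcal/mol reaction energy between the separate, relaxed molecules of the two sides, in electronic energy at ωB97M-V/def2-TZVP//B3LYP-D3(BJ)/def2-SVP in the gas phase. The blind forecast of -37.0 kcal/mol for the reaction energy in electronic energy between the separate, relaxed molecules of the two sides at ωB97M-V/def2-TZVP//B3LYP-D3(BJ)/def2-SVP in the gas phase came out 7.7 kcal/mol too high.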